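Bonds to make and break in `C[N:5]1[CH2:3][C@@:1](C)(c2cccc(F)c2)[C:8]1=O>>C[N:5]=[C:8]=O.C[C:1](c1cccc(F)c1)=[CH2:3]`: C1-C8 and C3-N5 break, and no link appears between atoms that were unbonded on the left.

The step drawn here, read from left to right, is a [2+2] cycloreversion of a beta-lactam to an alkene and an isocyanate.

Left side, one molecule: a four-membered ring of N5, C3, C1 and C8. C8 is the carbonyl carbon of the lactam, and N5 is the amide nitrogen with a methyl group on it. C3 is a methylene, and C1 is a quaternary stereocentre carrying a methyl group and a meta-fluorophenyl group.

The two bonds that break are opposite edges of that ring and share no atom, and cutting both leaves two fragments. Right side, two molecules, with the ring gone.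

The fragment holding N5 and C8 is methyl isocyanate. N5-C8 rises to a double bond, and C8 ends up with a double bond on each side, one to N5 and one to its oxygen. N5 has three bonded neighbours in the lactam and two in the isocyanate.

The fragment holding C1 and C3 is the alkene. C1-C3 rises to a double bond, with C3 as the methylene end and C1 as the substituted end. C1 has four bonded neighbours in the lactam and three in the alkene, and it is no longer a stereocentre.

The two reaction energies told here are taken between the separate, relaxed molecules of the two sides, as the product side's energy less the reactant side's; the geometries, the harmonic frequencies and the energies all come from one level, B3LYP-D3(BJ)/def2-SVP in the gas phase; the class is one in which one molecule becomes two; the free energies refer to 298.15 K and to ideal gases at 1 atm each; by the entropy term is meant minus the temperature times the step's change of entropy: plus where entropy falls, minus where it rises. The electronic reaction energy of this step, 16.8 kcal/mol, becomes -0.3 kcal/mol in free energy: the correction amounts to -17.1 kcal/mol. -14.5 kcal/mol is the entropy term by itself: splitting one molecule into two trades vibration for translation and rotation; zero-point energy and thermal enthalpy account for the other -2.6 kcal/mol of the correction. Taking every class together, over 8,900 computed steps in which one molecule becomes two, none larger than 27 non-hydrogen atoms, -15.2 kcal/mol is the median correction, and from -17.1 kcal/mol to -13.4 kcal/mol lie four in five; so the rule by the count of molecules reads, for a step of no known class: its electronic reaction energy less 15.2 kcal/mol, with 1.9 kcal/mol as the margin. The margin is too narrow for some kinds of splitting, though, which take off about 18 kcal/mol. Among 46 counted steps of this class the median correction is -16.8 kcal/mol; -17.9 kcal/mol to -16.2 kcal/mol holds four in five; this step lies inside that range. For a further step of the class: take 16.8 kcal/mol off its electronic reaction energy to obtain the one in free energy; margin 1.1 kcal/mol (that range's widest reach from the median: at least four in five of the counted corrections are inside that margin); what the margin covers is the correction's spread, not the error of a reaction energy. On this step, by the count of molecules alone, 16.8 kcal/mol less 15.2 kcal/mol gives 1.6 kcal/mol, which lies 1.9 kcal/mol from the computed -0.3 kcal/mol: inside the count's margin of 1.9 kcal/mol. The class's rule on this step: 16.8 kcal/mol less 16.8 kcal/mol gives 0.0 kcal/mol, which lies 0.3 kcal/mol from the computed -0.3 kcal/mol, inside the class's margin of 1.1 kcal/mol; the nearer estimate is the class's.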